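`C[CH:1]=[N+:2]=[N-:4].C/[CH:7]=[N:6]/c1ccc(Cl)cc1`

Let us start with the ring of five atoms on our board, C1, N2, N4, N6 and C7, and write out the reaction that closes it: `C[CH:1]=[N+:2]=[N-:4].C/[CH:7]=[N:6]/c1ccc(Cl)cc1>>C[C@@H:1]1[N:2]=[N:4][N:6](c2ccc(Cl)cc2)[C@@H:7]1C`. On the left stand two molecules. In the first, C1 carries a methyl group and is doubly bonded to N2, and N2 is bonded to the terminal N4. In the second, C7 carries a methyl group and is doubly bonded to N6, which bears the chlorophenyl ring. As drawn, from left to right, this step is a 1,3-dipolar cycloaddition of a diazo compound to an imine.

Reading across the arrow, C1-C7 forms and N4-N6 forms, which makes two new bonds. C1-N2 drops to a single bond, and C7-N6 drops to a single bond. The product is one five-membered ring, with the chlorophenyl ring on N6 and a methyl group on each of C1 and C7.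

Now the questions. How high is the climb from the two molecules to the saddle point between them? And when we say "the barrier", which number do we mean, given that one saddle point can carry several? We begin by fixing our convention. The level is ωB97M-V/def2-TZVP//B3LYP-D3(BJ)/def2-SVP in the gas phase and the energies are given in electronic energy, unless something else is named; a barrier is counted from the separated molecules. For the saddle point of this step, the calculation gives a barrier in electronic energy above the separated molecules at ωB97M-V/def2-TZVP//B3LYP-D3(BJ)/def2-SVP in the gas phase that comes to 15.4 kcal/mol.

Let us walk from this bare electronic energy to the other kinds, one at a time. First comes a barrier in electronic energy with zero-point energy above the separated molecules at ωB97M-V/def2-TZVP//B3LYP-D3(BJ)/def2-SVP in the gas phase that comes to 17.2 kcal/mol. Enthalpy is next, with a barrier in enthalpy above the separated molecules at ωB97M-V/def2-TZVP//B3LYP-D3(BJ)/def2-SVP in the gas phase that comes to 16.3 kcal/mol. Then we reach a barrier in free energy (harmonic, 1 atm) above the separated molecules at ωB97M-V/def2-TZVP//B3LYP-D3(BJ)/def2-SVP in the gas phase that comes to 30.3 kcal/mol.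

The vibrations can also be treated differently. In the treatment of low modes after Grimme, each vibration's entropy lies between that of a harmonic oscillator and that of a free rotor, the softer the vibration the closer to the rotor, while zero-point energy and enthalpy stay harmonic. With that treatment we arrive at a barrier in free energy (low modes after Grimme, 1 atm) above the separated molecules at ωB97M-V/def2-TZVP//B3LYP-D3(BJ)/def2-SVP in the gas phase that comes to 31.0 kcal/mol.

One more choice remains, the standard state. For the harmonic treatment we now write a barrier in free energy (harmonic, 1 M) above the separated molecules at ωB97M-V/def2-TZVP//B3LYP-D3(BJ)/def2-SVP in the gas phase that comes to 28.4 kcal/mol. For the low modes we write a barrier in free energy (low modes after Grimme, 1 M) above the separated molecules at ωB97M-V/def2-TZVP//B3LYP-D3(BJ)/def2-SVP in the gas phase that comes to 29.1 kcal/mol.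

What does the same saddle point give at other levels, with the geometries held still? The barrier in electronic energy above the separated molecules in the gas phase, always with the saddle point and the minima on both sides as optimised at B3LYP-D3(BJ)/def2-SVP, comes to 12.0 kcal/mol at B3LYP-D3(BJ)/def2-SVP, 19.0 kcal/mol at B3LYP/6-31G(d), 12.8 kcal/mol at M06-2X/6-31G(d), 14.5 kcal/mol at ωB97X-D/def2-SVP and 15.4 kcal/mol at ωB97M-V/def2-TZVP. Each of these can be set against the level of the geometry itself. For the first comparison, going from B3LYP-D3(BJ)/def2-SVP to B3LYP/6-31G(d)//B3LYP-D3(BJ)/def2-SVP, in electronic energy in the gas phase, raises the barrier, counted from the separated molecules, by 7.0 kcal/mol. For the second, going from B3LYP-D3(BJ)/def2-SVP to M06-2X/6-31G(d)//B3LYP-D3(BJ)/def2-SVP, in electronic energy in the gas phase, moves the barrier, counted from the separated molecules, by 0.8 kcal/mol, which counts as about the same. For the third, going from B3LYP-D3(BJ)/def2-SVP to ωB97X-D/def2-SVP//B3LYP-D3(BJ)/def2-SVP, in electronic energy in the gas phase, raises the barrier, counted from the separated molecules, by 2.5 kcal/mol.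

Where does the step lead once the ring has closed? The path has a reaction energy of -21.6 kcal/mol in electronic energy between the minima at the two ends of the path at B3LYP-D3(BJ)/def2-SVP in the gas phase. The step also has a reaction energy of -25.2 kcal/mol in electronic energy between the minima at the two ends of the path at ωB97M-V/def2-TZVP//B3LYP-D3(BJ)/def2-SVP in the gas phase.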